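`CCOC(=O)/[CH:1]=[CH:3]/[O:4][CH2:7][C:5]#[CH:2]>>CCOC(=O)[C@H:1]([CH:2]=[C:5]=[CH2:7])[CH:3]=[O:4]`

`Cl/[CH:1]=[CH:3]/[O:4][CH2:7][C:5]#[CH:2]>>Cl[C@H:1]([CH:2]=[C:5]=[CH2:7])[CH:3]=[O:4]`

Each of the two reactions drawn here, read from left to right, is a propargyl Claisen-type [3,3]-sigmatropic rearrangement to an allene.

Single change between the two: the group on C1. The ethoxycarbonyl member has an ester group there, joined through its carbonyl carbon, and the chloro member has a chlorine atom. In both, C1 is an atom that gains a bond, so the changed group sits right on a reacting atom. The rest of the skeleton is drawn the same. Each reactant is an ether: O4 joins C3, one end of the double bond C1-C3, to C7, the methylene carbon of a propargyl unit. C7 is attached to the alkyne carbon C5, and C2 is the terminal alkyne carbon. C1, C3, O4, C7, C5 and C2 make up the six-atom ring of reacting atoms at the transition state. In both reactions C1-C2 forms and O4-C7 breaks. Also, C1-C3 drops to a single bond, C3-O4 rises to a double bond, C7-C5 rises to a double bond, and C5-C2 goes from triple to double. Products: C3 ends up as an aldehyde carbon, and C2, C5 and C7 as an allene attached to C1, with C7 its methylene end. The ethoxycarbonyl member gives an aldehyde with the ester group on C1, the chloro member an aldehyde with chlorine on C1.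

No structure is optimised anew in the solvent model: the geometries are the gas-phase ones; gaps of 1.0 kcal/mol or less are left uncalled; for either member a barrier is the height above the reactant at its lowest located minimum; the numbers compared are electronic energies at B3LYP-D3(BJ)/def2-SVP.

The barriers in the gas phase are 30.2 kcal/mol for the ethoxycarbonyl member and 25.6 kcal/mol for the chloro member: the chloro member has the lower barrier, by 4.6 kcal/mol.

In a conductor-like polarizable continuum model of toluene one finds a barrier of 30.4 kcal/mol for the ethoxycarbonyl member and of 26.1 kcal/mol for the chloro member: the chloro member has the lower barrier, by 4.3 kcal/mol.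

With the change of medium the ethoxycarbonyl member's barrier moves by +0.2 kcal/mol and the chloro member's by +0.5 kcal/mol; the gap, the chloro member's barrier less the ethoxycarbonyl member's, goes from -4.6 kcal/mol to -4.3 kcal/mol: a move of 0.3 kcal/mol.

With 79 pairs of 54 reactions of this class counted, a barrier's move has a median size of 0.3 kcal/mol, a gap's move one of 0.2 kcal/mol, and eight of ten gaps move by no more than 0.3 kcal/mol; where the gap is called in the gas phase, in 64 pairs, the order holds in the conductor-like model of toluene in 64, turns in none and is too close to call in none; this pair is among those counted.

Where a further pair of the class comes in, what the gap is in the gas phase serves as the estimate in the conductor-like model of toluene, and eight of ten stay within 0.3 kcal/mol of that; against a gap's 0.2 kcal/mol, a barrier's own median move is 0.3 kcal/mol: more, but not twice as much; the 0.3 kcal/mol comes from the spread of the gaps' moves and says nothing of the error of the continuum model.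

Here the gap moves by 0.3 kcal/mol, which is within the allowance of 0.3 kcal/mol; the order of the two holds, with the chloro member the lower in the gas phase as in the conductor-like model of toluene.

How often such an estimate holds was counted on some computed cases of the class; for further cases it may hold less often.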